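Let us begin with the bonds. Between `[H]/[N:5]=[CH:4]/[CH:6]=[C:8](/C)[NH2:10]` and `C=[CH:3]C` on one side and `C=[C:3](C)[C:8](C)(/[CH:6]=[CH:4]\[NH2:5])[NH2:10]` on the other, C8-C3 forms, N5-H3 forms, and C3-H3 breaks. Inside the nitrogen partner the drawn double bonds shift as well: N5-C4 drops to a single bond, C6-C4 rises to a double bond, and C8-C6 drops to a single bond.

What sits around these atoms? C3 is the inner carbon of propene; it carries a methyl group, the methylene end and H3. C8 carries a methyl group and the amino nitrogen N10. N5 is an imine nitrogen with one hydrogen of its own. If we count around, C3, H3, N5, C4, C6 and C8 make a ring of six reacting atoms at the saddle point.

So we have three questions on the board. How far apart are the atoms of the three forming and breaking bonds at the saddle point? Which has come further there, the hydrogen transfer or the new carbon-carbon bond? And how high does all this stand?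

For the geometry, the calculation gives 2.32 Å for C8-C3 and 1.22 Å for N5-H3 and 1.47 Å for C3-H3 at the transition state.

To compare the bonds we need a common measure: bond orders are Wiberg bond orders in the IAO basis and charges are IAO charges, at B3LYP-D3(BJ)/def2-SVP on the data set's geometries. On the hydrogen, the calculation finds that C3-H3 has made 63% of its change in bond order at the transition state, and N5-H3 has made 61% of its change in bond order. On the carbon-carbon bond, C8-C3 has made 33% of its change in bond order. Set side by side, at the transition state, C3-H3 is further along than C8-C3, and C3-H3 and N5-H3 are about equally far along at the transition state.

Does the saddle point look like the reactants or like the product? By the calculation, on average the three forming and breaking bonds stand at 52% of their change in bond order at the transition state, and the transition state is central.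

What does H3 look like between its two neighbours, and what of C8? The calculation puts 0.21 e on H3 at the transition state, flanked by -0.17 e on C3 and -0.47 e on N5. At the other junction it puts 0.21 e on C8.

Now the energies, and a word on how we count them: barriers are counted from the separate reactants, each as the data set optimised it on its own; unless something else is named they are given in electronic energy, in the gas phase, at B3LYP-D3/TZVP. The saddle point and the energies, at B3LYP-D3/TZVP, come from the RGD1 data set, which assigned the saddle point to this reaction with a trained classifier and reports no path followed from it at a DFT level; ours, on the data set's geometries, are the bond orders and charges, at B3LYP-D3(BJ)/def2-SVP. For the forward direction the calculation gives a 39.7 kcal/mol barrier in electronic energy at B3LYP-D3/TZVP in the gas phase (above the separate reactants, each as the data set optimised it on its own). How do the two sides compare? The calculation gives a reaction energy of -9.5 kcal/mol in electronic energy at B3LYP-D3/TZVP in the gas phase (between the molecules of the two sides, each as the data set optimised it on its own). For the way back it gives a reverse barrier in electronic energy at B3LYP-D3/TZVP in the gas phase (above the product as the data set optimised it on its own) that comes to 49.2 kcal/mol. A second calculation, at the more reliable ωB97M-V/def2-TZVP//B3LYP-D3(BJ)/def2-SVP and with each molecule at its lowest located minimum, gives this step a forward barrier of 47.9 kcal/mol.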